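When the group on an aldehyde's side chain changes, what else changes along with the barrier of its ring closure onto a diene?

I start with one member drawn in full: `CS(=O)(=O)[C:1]([CH:6]=[CH2:7])=[CH2:4].c1cc(C[CH:2]=[O:9])co1>>CS(=O)(=O)[C:1]1=[CH:6][CH2:7][C@H:2](Cc2ccoc2)[O:9][CH2:4]1`. The diene is `[CH2:7]=[CH:6][C:1](=[CH2:4])S(C)(=O)=O`, with the methylsulfonyl group on C1. The aldehyde in this member is `[O:9]=[CH:2]Cc1ccoc1`. I mark what must happen. C7-C2 forms. C4-O9 forms. Those are the two new bonds, and they close a ring of six atoms: C1, C6, C7, C2, O9 and C4. C2-O9 drops to a single bond. C7-C6 drops to a single bond. C1-C4 drops to a single bond. C6-C1 rises to a double bond. C1 keeps the sulfonyl group throughout.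

All four members share this diene and this set of bond changes. What differs sits on the aldehyde. The other three aldehydes are `[O:9]=[CH:2]Cc1ccco1`, `[O:9]=[CH:2]CC(F)F` and `[O:9]=[CH:2]CF`. In each member C2 carries a methylene carbon, and that methylene carries the varied group. One carbon stands between the group and C2.

I sort the members by what is drawn. Two carry a furan ring. In the 2-furyl member the ring carbon on the methylene is bonded to the ring oxygen. In the 3-furyl member one ring carbon lies between them. The other two carry fluorine. The difluoromethyl member has two fluorine atoms on a carbon beyond the methylene. The fluoro member has one fluorine atom on the methylene itself.

Now the open questions. How high is the barrier for each member? Which quantity goes along with it? I take them one at a time.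

Energies come in here. Energies are given in electronic energy at ωB97M-V/def2-TZVP//B3LYP-D3(BJ)/def2-SVP in the gas phase and a barrier is counted from the separated molecules, unless something else is named. In the calculation, in rising order of the barrier in electronic energy above the separated molecules at ωB97M-V/def2-TZVP//B3LYP-D3(BJ)/def2-SVP in the gas phase: the 2-furyl member, 18.0 kcal/mol, and the fluoro member, 18.7 kcal/mol, and the 3-furyl member, 18.9 kcal/mol, about the same; the difluoromethyl member, 20.3 kcal/mol. The computed spread comes to a range of 2.3 kcal/mol between the lowest and the highest value of the barrier in electronic energy above the separated molecules at ωB97M-V/def2-TZVP//B3LYP-D3(BJ)/def2-SVP in the gas phase in the series. Beside it I set a range of 3.1 kcal/mol between the lowest and the highest value of the barrier in electronic energy above the separated molecules at B3LYP-D3(BJ)/def2-SVP in the gas phase in the series.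

I turn to the reaction energy. All four members make the same kinds of bonds. How much does each release? Computed for the same four, in rising order of the reaction energy in electronic energy between the separate, relaxed molecules of the two sides at ωB97M-V/def2-TZVP//B3LYP-D3(BJ)/def2-SVP in the gas phase: the difluoromethyl member, -32.8 kcal/mol, and the fluoro member, -32.7 kcal/mol, about the same; the 2-furyl member, -30.7 kcal/mol, and the 3-furyl member, -30.2 kcal/mol, about the same.

Next quantity: the length of a forming bond. I pick C4-O9, the new bond to oxygen. How long is it at the saddle point? Among the furyl members the optimised structures have C4-O9 at 1.92 Å at the transition state of the 3-furyl member and C4-O9 at 1.92 Å at the transition state of the 2-furyl member. Among the members with fluorine they have C4-O9 at 1.94 Å at the transition state of the difluoromethyl member and C4-O9 at 1.95 Å at the transition state of the fluoro member.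

Then one atom. C2 is the reacting atom that carries the methylene. I fix my terms now: by bond order is meant the Wiberg bond order in the IAO basis, by charge the IAO charge, at B3LYP-D3(BJ)/def2-SVP. For the furyl members the calculation finds C2 with a charge of 0.19 e at the transition state of the 3-furyl member and C2 with a charge of 0.19 e at the transition state of the 2-furyl member. For the members with fluorine I get C2 with a charge of 0.18 e at the transition state of the difluoromethyl member and C2 with a charge of 0.17 e at the transition state of the fluoro member.

My last question: how evenly do the two new bonds grow, and has one of them come further? C7-C2 has covered 42% of the way to its product bond order at the transition state of the 3-furyl member, and C4-O9 has covered 45% of the way to its product bond order. At the transition state of the 3-furyl member, C4-O9 and C7-C2 are about equally far along. I test a member with fluorine next: C7-C2 has covered 43% of the way to its product bond order at the transition state of the fluoro member, and C4-O9 has covered 41% of the way to its product bond order. C7-C2 and C4-O9 are about equally far along at the transition state of the fluoro member. The remaining two get the same check. At the transition state of the 2-furyl member, C4-O9 and C7-C2 are about equally far along, and at the transition state of the difluoromethyl member, C7-C2 and C4-O9 are about equally far along. For the position along the path, the transition state is central in all four members.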